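`[BH3-:4][NH3+:3].C[C:8](C)=[N:2]c1ccccc1F`

Bonds to make, H3-N2 and H4-C8; bonds to break, H3-N3 and B4-H4; the whole thing as drawn: `[BH3-:4][NH3+:3].C[C:8](C)=[N:2]c1ccccc1F>>[BH2:4][NH2:3].C[CH:8](C)[NH:2]c1ccccc1F`.

The step drawn here, read from left to right, is a transfer of two hydrogens from an amine borane to an imine.

The amine borane first: `[BH3-:4][NH3+:3]`. Boron B4 and nitrogen N3 are joined by a single bond, with a formal minus charge on B4 and a formal plus charge on N3. Each of these two atoms bears three hydrogens, and two of the six move: H4 is one of the three on B4, H3 one of the three on N3. The other four stay in place through the drawn step, two on B4 and two on N3.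

Now the imine: `C[C:8](C)=[N:2]c1ccccc1F`. C8 and N2 share a double bond, and the drawing puts no formal charge on this molecule. C8 bears two methyl groups and no hydrogen. N2 bears a benzene ring and no hydrogen. That ring carries a fluorine on the carbon adjacent to the one bonded to N2. The methyl groups, the ring and the fluorine are part of no bond that changes.

B4-H4 breaks and H4-C8 forms. H3-N3 breaks and H3-N2 forms in the same step. C8-N2 drops to a single bond. The hydrogen from the boron end of the amine borane ends up on the carbon end of the imine, and the hydrogen from the nitrogen end ends up on the nitrogen end.

What is new in `C[CH:8](C)[NH:2]c1ccccc1F` is a hydrogen at each end of the former double bond: C8 now bears the former H4 beside its two methyl groups, and N2 bears the former H3 beside its ring. In `[BH2:4][NH2:3]`, B4 and N3 each bear two hydrogens, and the drawing carries no formal charges.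

B3LYP-D3(BJ)/def2-SVP for energies, geometries and harmonic frequencies alike, ideal gases at 298.15 K and 1 atm each; in this class two molecules meet at the saddle point, and barriers count from the separated molecules. A Gibbs free energy of activation adds to the electronic barrier the changes in zero-point energy, thermal enthalpy and, times minus the temperature, entropy. A correction of +10.8 kcal/mol leads from 4.8 kcal/mol in electronic energy to 15.6 kcal/mol in free energy. The entropy term alone comes to +13.0 kcal/mol: at the saddle point two molecules move as one unit, and free motion has turned into vibration. In the 51 reactions counted for this class the median correction is +10.0 kcal/mol, four in five from +9.1 kcal/mol to +11.7 kcal/mol; here it lies inside that range. What to try on a further reaction of the class: add 10.0 kcal/mol, allow a margin of 1.7 kcal/mol; at least four cases in five stayed inside that. For this reaction the sum is 14.8 kcal/mol, the computed barrier 15.6 kcal/mol: a gap of 0.8 kcal/mol, inside the margin.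

How often such an estimate holds was counted on some computed cases of the class; for further cases it may hold less often.

On the same geometries the more reliable ωB97M-V/def2-TZVP gives this step an electronic barrier of 13.3 kcal/mol.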